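`CO[C:1]1=[C:7](OC)[CH2:9][C:2](=O)[O:8][CH2:4]1`

Look at the ring as drawn before you look at anything else. It is a six-membered lactone. C1 and C7 are joined by a double bond, and each of them carries a methoxy group. Next to C1 sits the methylene C4, which is bonded to the ring oxygen O8. Next to C7 sits the methylene C9, which is bonded to the carbonyl carbon C2. O8 and C2 are bonded to each other, and that closes the ring. Here is the reaction as drawn: `CO[C:1]1=[C:7](OC)[CH2:9][C:2](=O)[O:8][CH2:4]1>>CO[C:1]([C:7](OC)=[CH2:9])=[CH2:4].O=[C:2]=[O:8]`. As drawn, from left to right, this step is a retro-hetero-Diels-Alder loss of carbon dioxide from a 3,6-dihydro-2-pyranone to a diene.

Now read the changes off the drawing. Two bonds break, C9-C2 and C4-O8. That frees C2 and O8, with the carbonyl oxygen, as carbon dioxide. On the carbon side, C9-C7 rises to a double bond, C1-C4 rises to a double bond, and C7-C1 drops to a single bond. O8-C2 rises to a double bond as well. Both methoxy groups stay on the diene, at C1 and C7.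

What would someone make of this who saw only the structures and no number? The forecaster reasoned that the bonds would shift in one cyclic array around the ring. It expected a single transition state and a path running in one stage. To the forecaster the two breaking bonds were not equivalent. The forecaster reasoned that cleaving C4-O8 would give an allyl-type fragment on the carbon side and a carboxylate-like fragment on the oxygen side. It reasoned that the methoxy groups could stabilize charge building in the allylic fragment. It expected the stiffer C9-C2 to gain less from such polarization. So it expected C4-O8 to stretch ahead of C9-C2. For the barrier, the forecaster reasoned that two sigma bonds would have to break with only a limited gain in delocalization. It expected the transition state to lie near the middle of the path, with one bond largely broken and the other partly broken.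

Now follow the path itself. Energies are given in electronic energy at B3LYP-D3(BJ)/def2-SVP in the gas phase, unless something else is named, and a barrier is counted from the minimum at the reactant end of the path. By bond order is meant the Wiberg bond order in the IAO basis. Keep your eye on the two bonds that break, C9-C2 and C4-O8. At each stop, read off the length and the bond order of both. Here is the first stop. 25% into the stretch of the path in which the bonds change, the electronic energy at B3LYP-D3(BJ)/def2-SVP in the gas phase stands at 28.7 kcal/mol above the minimum at the reactant end of the path; C9-C2 is 1.57 Å long (bond order 0.88), C4-O8 is 1.89 Å long (0.57).

Stay with the same two bonds and go on to the summit. Where does the transition state lie? The transition state lies at 41% of the stretch of the path in which the bonds change. What do C9-C2 and C4-O8 look like at that spot? 41% into the stretch of the path in which the bonds change, the electronic energy at B3LYP-D3(BJ)/def2-SVP in the gas phase stands at 32.0 kcal/mol above the minimum at the reactant end of the path; C9-C2 is 1.64 Å long (bond order 0.77), C4-O8 is 2.12 Å long (0.32).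

How high is that summit? In the calculation, the climb comes out as a 32.0 kcal/mol barrier in electronic energy above the minimum at the reactant end of the path at B3LYP-D3(BJ)/def2-SVP in the gas phase. The calculation also gives a 35.8 kcal/mol barrier in electronic energy above the minimum at the reactant end of the path at ωB97M-V/def2-TZVP//B3LYP-D3(BJ)/def2-SVP in the gas phase. The blind forecast of 42.0 kcal/mol for the barrier in electronic energy above the minimum at the reactant end of the path at B3LYP-D3(BJ)/def2-SVP in the gas phase was 10.0 kcal/mol too high. Next, the place of the summit on the path. The blind forecast that the transition state would be central holds: judged by how far the bond changes have come, the transition state is central.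

Do the two bonds change together or one after the other? C4-O8 reaches half of its change at 31% of the stretch of the path in which the bonds change. C9-C2 reaches half of its change at 65% of that stretch. At the transition state, C4-O8 is further along than C9-C2. In the matter of sequence, the blind forecast that C4-O8 would change before C9-C2 along the path holds: along the path C4-O8 changes before C9-C2. The shape of the whole path: the forecast that the path would run in one stage holds: the path runs in one stage.

Now go on past the summit and look at the same two bonds once more. 96% into the stretch of the path in which the bonds change, the electronic energy at B3LYP-D3(BJ)/def2-SVP in the gas phase stands at 9.7 kcal/mol above the minimum at the reactant end of the path; C9-C2 is 2.31 Å long (bond order 0.12), C4-O8 is 2.62 Å long (0.01). At 96% of that stretch the path is not yet at its end: the energy there lies 16.8 kcal/mol above the minimum at the product end of the path. Over the whole step the calculation gives a -7.1 kcal/mol reaction energy in electronic energy between the minima at the two ends of the path at B3LYP-D3(BJ)/def2-SVP in the gas phase.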